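`C[N+:9](C)(C)[N-:1][C:2](=[O:3])[c:8]1cccc(Cl)c1`

The bonds to be made and broken, C8-N1, C8-C2 and N1-N9, are marked in the labelled reaction `C[N+:9](C)(C)[N-:1][C:2](=[O:3])[c:8]1cccc(Cl)c1>>C[N:9](C)C.Clc1ccc[c:8]([N:1]=[C:2]=[O:3])c1`.

The step drawn here, read from left to right, is a Curtius-type rearrangement of an N-acyl aminimide, the carbon group passing from the acyl carbon to nitrogen as the tertiary amine leaves.

What stands at the reacting atoms of the reactant? N9 bears three methyl groups and a formal positive charge. It is bonded to N1, which bears a formal negative charge. N1 is bonded to the acyl carbon C2, and C2 carries a double bond to O3 and a single bond to C8. C8 is a carbon of a benzene ring, and the chlorine stands meta to it.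

Which bonds change? C8-N1 forms, joining the ring carbon directly to nitrogen. C8-C2 breaks, and N1-N9 breaks. C2-N1, drawn single in the reactant, rises to a double bond.

What comes out? Two molecules with no formal charges appear. N9 ends as the nitrogen of trimethylamine, `CN(C)C`. The other product is meta-chlorophenyl isocyanate, `[O:3]=[C:2]=[N:1][c:8]1cccc(Cl)c1`, in which N1 is bonded to C8 and C2.

All barriers rest on electronic energies from B3LYP-D3(BJ)/def2-SVP; a barrier is counted from the reactant at its lowest located minimum; a solvent model enters by single points alone, on the geometries optimised in the gas phase. From the gas phase to a conductor-like polarizable continuum model of acetonitrile this step's barrier goes from 36.1 kcal/mol to 40.5 kcal/mol; the shift with the change of medium is +4.4 kcal/mol. Taking the 33 counted steps of the class together, the shifts centre on a median of +5.1 kcal/mol, with eight of ten inside +4.3 kcal/mol to +6.0 kcal/mol; this step belongs to those counted and lies within that span. Where a further step of this class comes in, the barrier in the gas phase plus 5.1 kcal/mol serves as the estimate of the one in the conductor-like model of acetonitrile; the margin on that is 0.9 kcal/mol, the span's greatest distance from the median; the margin is on the shift alone, not on how true the continuum model is. Taking this step as the case, 36.1 kcal/mol plus 5.1 kcal/mol is 41.2 kcal/mol; the barrier computed in the conductor-like model of acetonitrile is 40.5 kcal/mol, so that 0.7 kcal/mol lies between the two, inside the margin; the barrier in the gas phase, left as it is, lies 4.4 kcal/mol from the value computed in the conductor-like model of acetonitrile.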